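In `C/[N:3]=[C:5](\C)[CH-:8][N+:7]#[C:6]c1ccccc1F>>C[n:3]1[c:5](C)[cH:8][n:7][c:6]1-c1ccccc1F` one bond has to be made, C6-N3, and none has to be broken outright, while C8-C5, C6-N7 and C5-N3 change their order. As drawn, from left to right, this step is a ring closure of a C-imidoyl nitrile ylide to an imidazole.

The reactant `C/[N:3]=[C:5](\C)[CH-:8][N+:7]#[C:6]c1ccccc1F` is an open chain of five atoms, running N3, C5, C8, N7, C6. At one end stands N3, which bears a methyl group and is joined to C5 by a double bond. C5 carries a methyl group of its own and is linked to C8 by a single bond. C8 bears one hydrogen and the formal negative charge. N7 bears the formal positive charge, with a single bond to C8 and a triple bond to C6. At the other end stands C6, which carries a phenyl ring with a fluorine atom on the ring carbon next to the point of attachment. N3 and C6 are the two ends of the chain, so joining them closes a ring. Written with localised double bonds, the ring of the product has C5-N3 dropping to a single bond, C8-C5 rising to a double bond, and C6-N7 dropping from a triple to a double bond. The product `C[c:5]1[cH:8][n:7][c:6](-c2ccccc2F)[n:3]1C` is new in its five-membered ring, closed by the C6-N3 bond. N3 now bears its methyl group and two ring bonds, C6 bears the fluorophenyl group and sits between the two ring nitrogens, and the formal charges of the chain are gone. No hydrogen changes its atom.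

Counted from the reactant at its lowest located minimum: electronic energies, gas phase, geometries from B3LYP-D3(BJ)/def2-SVP throughout. This step's barrier is 1.8 kcal/mol at B3LYP-D3(BJ)/def2-SVP and 2.5 kcal/mol at B3LYP-D3(BJ)/def2-TZVP: it moves by +0.7 kcal/mol. Its class, 42 steps computed alike, has a median of +0.4 kcal/mol for that change, with eight of ten from -0.1 kcal/mol to +0.7 kcal/mol: this step lies at the upper edge of that span. The class's median move, +0.4 kcal/mol, is small: what counts on a next step of this class computed alike is the allowance: the barrier at B3LYP-D3(BJ)/def2-SVP with the median added came within 0.5 kcal/mol of the barrier at B3LYP-D3(BJ)/def2-TZVP in eight of ten or more of these steps. For this step too the sum came within the allowance: 2.2 kcal/mol, 0.3 kcal/mol from its barrier at B3LYP-D3(BJ)/def2-TZVP; with nothing added the two barriers lie 0.7 kcal/mol apart; this step is itself among the 42 steps counted.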